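I read the drawing first. The trifluoromethyl member runs as `O=c1o[cH:1][c:6](C(F)(F)F)[cH:4][cH:9]1.CO[C:7]#[CH:8]>>CO[C:7]1=[CH:8][C@H:9]2C(=O)O[C@@H:1]1[C:6](C(F)(F)F)=[CH:4]2`. The phenyl member has `O=c1[cH:9][cH:4][c:6](-c2ccccc2)[cH:1]o1` as its ring, with the same alkyne, `[CH:8]#[C:7]OC`. I place the atoms. C1 sits beside the ring oxygen. C9 sits beside the carbonyl carbon. C7 carries the methoxy group, and C8 carries a hydrogen. Two bonds form: C9-C8 and C1-C7. The varied group stands on C6. C6 takes no new bond itself. It stands right next to C1, one end of a new bond.

What would someone expect from the structures alone? The forecaster pictured the ring as the electron-poor partner and the alkyne as the electron-rich one. It reasoned that the lactone carbonyl drains the ring and that the methoxy group pushes density onto C8. It reasoned that the barrier would fall as the ring grew poorer in electrons. A trifluoromethyl group should pull on the ring as a strong inductive acceptor. A phenyl group would be a weaker activator, and its conjugation with the ring should suffer in the transition state. It could also get in the way of the methoxy-bearing carbon near C1. The forecaster concluded that the trifluoromethyl member would have the lower barrier, and it guessed a gap between the two.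

Unless something else is named, an energy here is an electronic energy at ωB97M-V/def2-TZVP on geometries from B3LYP-D3(BJ)/def2-SVP in the gas phase, and a barrier is counted from the separated molecules. The blind forecast that the trifluoromethyl member would have the lower barrier does not hold: the barrier in electronic energy above the separated molecules at ωB97M-V/def2-TZVP//B3LYP-D3(BJ)/def2-SVP in the gas phase for the trifluoromethyl member, 21.3 kcal/mol, is higher than that for the phenyl member, 20.2 kcal/mol. As to the size, the blind forecast of 2.5 kcal/mol for the gap by which the trifluoromethyl member would lie below the other, both barriers taken in electronic energy above the separated molecules at ωB97M-V/def2-TZVP//B3LYP-D3(BJ)/def2-SVP in the gas phase, came out 3.6 kcal/mol too large. Going from the trifluoromethyl member to the phenyl member, the barrier in electronic energy above the separated molecules at ωB97M-V/def2-TZVP//B3LYP-D3(BJ)/def2-SVP in the gas phase of the phenyl member lies 1.1 kcal/mol below that of the trifluoromethyl member.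

Now I look at each transition state. By bond order is meant the Wiberg bond order in the IAO basis, by charge the IAO charge, at B3LYP-D3(BJ)/def2-SVP. I begin beside C6, at C1-C7: the two members are about the same in the C1-C7 distance, the charge on C9, the charge on C1, the charge on C8 and the charge on C7, all at the transition state. Next I step along the ring. C6 is joined to C4, and C4 to C9. That brings me to C9-C8. C9-C8 at the transition state of the phenyl member, 2.41 Å, is longer than that bond at the transition state of the trifluoromethyl member, 2.36 Å. I set the two new bonds side by side within each member. C9-C8 at the transition state of the trifluoromethyl member, 2.36 Å, is longer than C1-C7, 2.13 Å, and C1-C7 at the transition state of the phenyl member, 2.12 Å, is shorter than C9-C8, 2.41 Å. I note the place on the path: the transition state is early in both members.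

Where does the step end? The reaction energy in electronic energy between the separate, relaxed molecules of the two sides at ωB97M-V/def2-TZVP//B3LYP-D3(BJ)/def2-SVP in the gas phase for the trifluoromethyl member, -50.7 kcal/mol, and that for the phenyl member, -51.4 kcal/mol, are about the same.

One last pair of barriers remains, taken on the geometry step's own energies. The barrier in electronic energy above the separated molecules at B3LYP-D3(BJ)/def2-SVP in the gas phase for the phenyl member, 15.9 kcal/mol, is lower than that for the trifluoromethyl member, 17.2 kcal/mol.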